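Start with what sits on the reacting atoms in `C=[CH:6]/[C:1](=[C:9](/N)C(N)=O)[NH2:5]`. C1 and C9 are the two ends of a double bond. C1 carries the amino nitrogen N5 and the vinyl group, which is attached through C6. C9 carries a second amino group and the primary amide group. In the product `C=[CH:6][C:9](N)(C(N)=O)[C-:1]=[NH2+:5]` the vinyl group has moved over to the neighbouring carbon. C9-C6 forms and C1-C6 breaks. C9-C1 drops to a single bond, and C1-N5 rises to a double bond. C9 ends up with four substituents. C1 is left with two neighbours only and is drawn with a negative charge next to a positively charged N5. The three atoms C1, C6 and C9 make up the small ring through which the shift has to pass.

What would one say from the drawings alone? The forecaster reasoned that a conjugated double bond would be traded for a two-coordinate carbon supported only by the lone pair of N5. It reasoned that the vinyl group would also give up its conjugation on the way. The forecaster judged that the vinyl group could bridge with its own double bond, but it thought that no substituent present would make the shift easy. The climb was therefore expected to be costly. Since the product should lie well above the starting material, the forecaster expected a late transition state. In a bridged shift the forming and the breaking bond should change in a coupled way, so the forecaster expected them to go together. It pictured no resting place on the way, so the path should have a single stage.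

Now the path itself, walked from the reactant end. Two conventions are needed for that: energies are given in electronic energy at B3LYP-D3(BJ)/def2-SVP in the gas phase, unless something else is named, and a barrier is counted from the minimum at the reactant end of the path. Also, the charges are IAO charges and the bond orders are of Wiberg's kind, in the IAO basis.

The thing to watch at a point near the start of the stretch is how close C6 stands to C9 and how it is still tied to C1: at 24% of the stretch of the path in which the bonds change the electronic energy at B3LYP-D3(BJ)/def2-SVP in the gas phase is 41.8 kcal/mol above the minimum at the reactant end of the path, with C9-C6 at 2.15 Å (bond order 0.09), C1-C6 at 1.51 Å (1.02).

Next, look at the top of the profile, where C6 sits between its old and its new partner. The calculation gives the following there: at 64% of that stretch the energy is 62.7 kcal/mol, with C9-C6 at 1.72 Å (bond order 0.60), C1-C6 at 1.74 Å (0.60). On the location of the saddle point: the blind forecast that the transition state would be late does not hold: judged by how far the bond changes have come, the transition state is central.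

How high is the climb? The calculation gives a barrier in electronic energy above the minimum at the reactant end of the path at B3LYP-D3(BJ)/def2-SVP in the gas phase that comes to 62.7 kcal/mol. A single-point energy on the same geometries gives a barrier in electronic energy above the minimum at the reactant end of the path at ωB97M-V/def2-TZVP//B3LYP-D3(BJ)/def2-SVP in the gas phase that comes to 60.3 kcal/mol. On the height: the blind forecast of 55.0 kcal/mol for the barrier in electronic energy above the minimum at the reactant end of the path at B3LYP-D3(BJ)/def2-SVP in the gas phase was 7.7 kcal/mol too low.

Two questions remain about the way the vinyl group travels. On the sequence of the two bonds to C6: the blind forecast that the two bonds would change together along the path is left without a verdict here. On the form of the profile: the forecast that the path would run in one stage holds: the path has a single stage.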